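`[Rh+2:2]<-1<-2<-3<-4(<-[n:6]5nc(N6CCN(c7ncccn7)CC6)c(C)cc5-c5ccnc[cH:3]5)(<-[c]5(C)[c]1(C)[c]4(C)[c]2(C)[c-]35C)[O:5]C(C)=[O:1]`

The organic partner is a pyridazine held on rhodium Rh2 through its ring nitrogen N6. It carries a pyridine ring on the carbon beside N6, a methyl group, and a piperazine that ends in a pyrimidine. C3, with H3 on it, is a carbon of the pyridine ring. The step reads: `[Rh+2:2]<-1<-2<-3<-4(<-[n:6]5nc(N6CCN(c7ncccn7)CC6)c(C)cc5-c5ccnc[cH:3]5)(<-[c]5(C)[c]1(C)[c]4(C)[c]2(C)[c-]35C)[O:5]C(C)=[O:1]>>[Rh+2:2]<-1<-2<-3<-45(<-[O:5]=C([OH:1])C)(<-[c-]6(C)[c]4([c]1(C)[c]3(C)[c]62C)C)<-[n:6]1c(cc(c(N2CCN(c3ncccn3)CC2)n1)C)-c1[c:3]5cncc1`. In the starting complex Rh2 holds pentamethylcyclopentadienyl and acetate. The acetate holds Rh2 through O5, and O1 is its other oxygen. At the start C3 is within reach of Rh2, a contact that is not drawn. The step is a metalation of an aromatic carbon by rhodium, with the proton passed to a bound carboxylate. As drawn, Rh2-C3 and H3-O1 form, and C3-H3 breaks, and the complex carries a single positive charge overall, and no counterion was included. OrbMol v2 (a neural network potential) produced energies and structures.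

The forecaster, given the kind of step, the drawing and a short note on the start, and no number, reasoned that the contact between C3 and Rh2 had already paid much of the cost of bringing the carbon to the metal and turning the aryl ring, leaving mainly the cost of moving H3 to the free oxygen O1. It judged that the pyridine nitrogen near C3 made H3 more acidic and strengthened the growing bond from Rh2 to C3, and it put the barrier a little below that of a plain arene. It took the piperazine and pyrimidine groups as remote, feeding a little electron density into the pyridazine and holding N6 more firmly on the metal, and it gave the methyl group little weight. It added a little cost for strain in the ring forming at the metal and for crowding against the methylated ring. For the product it weighed a strong metal-aryl bond against acetic acid staying on the metal through O5, with no gain from its loss counted, and it judged the step slightly downhill, helped by the electron-poor aryl. It pictured the saddle point as a proton transfer with the bond from Rh2 to C3 almost formed and the bond from C3 to H3 clearly stretched.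

How high is the climb from the start? OrbMol v2 aims to copy ωB97M-V/def2-TZVPD; a small network trained at this level on like steps corrected its electronic energies. The barrier starts from the form with one free carboxylate arm, not from the chelate. The zero is the starting minimum, with gas-phase electronic energy. The step passes over a barrier that comes to 7.3 kcal/mol. The path began from one initial conformer. The guess for the barrier, 11.0 kcal/mol, lay 3.7 kcal/mol too high. The second minimum sits 8.1 kcal/mol below the first. On the end minus the start the forecaster offered -3.0 kcal/mol, which is 5.1 kcal/mol too high. The electronic energies contain no zero-point energy, and a hydrogen moves in this step.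

In the product form the acetate has become acetic acid held on Rh2 through O5, and a ring runs through Rh2, N6, the carbon beside it, the pyridine carbon that carries the pyridazine, and C3. How far has the metal come at the top of the climb? At the saddle point Rh2-C3 is 2.22 Å; it is 2.59 Å in the reactant form and 2.05 Å in the product form. The guess for Rh2-C3 in the transition state, 2.17 Å, came out 0.05 Å too short. How is the hydrogen handed over? C3-H3 is 1.09 Å in the reactant form and 1.33 Å in the transition state, and H3-O1 passes from 1.33 Å at the transition state to 0.98 Å in the product form. The forecast of 1.34 Å for C3-H3 at the saddle was 0.01 Å too long. The angle C3-H3-O1 is 165° in the transition state. What do the other contacts on the metal do? At the saddle point Rh2-N6 stands at 2.08 Å; it is 2.08 Å in the reactant form and 2.07 Å in the product form, and Rh2-O5 is 2.09 Å at the saddle point, against 2.05 Å in the reactant form and 2.18 Å in the product form. The angle O5-Rh2-C3 is 101° at the saddle point, and the angle N6-Rh2-C3 moves from 77° at the saddle point to 78° in the product form. Only this one step of the cycle was computed.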